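`COC(OC)S[C:9]([O:2][CH2:7][CH:5]=[CH2:6])=[S:1]`

Read the drawing the way you would read a substrate on a route plan. C9 is the central carbon: it has a double bond to sulfur S1, a single bond to oxygen O2, and a single bond to another sulfur. That sulfur carries a carbon with two methoxy groups on it, and no bond in that dimethoxymethyl end is drawn as changing. O2 carries an allyl group: C7 is the methylene on oxygen, C5 is the middle carbon, and C6 is the terminal methylene of the alkene. The step as drawn runs `COC(OC)S[C:9]([O:2][CH2:7][CH:5]=[CH2:6])=[S:1]>>COC(OC)S[C:9](=[O:2])[S:1][CH2:6][CH:5]=[CH2:7]`.

The step drawn here, read from left to right, is a concerted [3,3] rearrangement of an O-allylic thiono compound to the S-allylic thiolo compound.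

Now compare the two sides atom by atom. S1-C6 forms, a new bond between sulfur and the terminal alkene carbon. O2-C7 breaks, so the allyl group leaves oxygen. C9-O2 rises to a double bond and S1-C9 drops to a single bond, so the carbon-sulfur double bond on the left becomes a carbon-oxygen double bond on the right. In the allyl part, C7-C5 rises to a double bond and C5-C6 drops to a single bond. S1, C9, O2, C7, C5 and C6 make up the ring of six atoms at the transition state, and the calculation has that ring as a boat.

For heights and timing we turn to the calculation. The level here is B3LYP-D3(BJ)/def2-SVP in the gas phase and the kind of energy electronic energy, save where another is named; a barrier is measured from the minimum at the reactant end of the path. Charges are IAO charges and bond orders are Wiberg bond orders in the IAO basis.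

The two bonds to watch are S1-C6 and O2-C7: at 1% of the stretch of the path in which the bonds change the electronic energy at B3LYP-D3(BJ)/def2-SVP in the gas phase is 14.6 kcal/mol above the minimum at the reactant end of the path, with S1-C6 at 2.84 Å (bond order 0.05), O2-C7 at 1.50 Å (0.83).

Where does the transition state lie? 36% of the stretch of the path in which the bonds change lies before the transition state. The calculation puts the crest at a 25.9 kcal/mol barrier at B3LYP-D3(BJ)/def2-SVP in the gas phase, in electronic energy, above the minimum at the reactant end of the path. Beside it stands a 30.8 kcal/mol barrier at ωB97M-V/def2-TZVP//B3LYP-D3(BJ)/def2-SVP in the gas phase, in electronic energy, above the minimum at the reactant end of the path.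

How far have the bonds come at that crest? The two forming and breaking bonds have made 43% of their change in bond order at the transition state, on average: by that measure (under 40% early, over 60% late) it is central; where it lies on the way, in per cent of the stretch, is another measure.

Do O2-C7 and S1-C6 change together or one after the other? Along the path S1-C6 lags behind O2-C7.

At which point on the path does each of them reach its midway mark? O2-C7 is half changed at 33% of the stretch of the path in which the bonds change, and S1-C6 is half changed at 51% of that stretch. Along the path the bonds change in one stage.

Then look again at S1-C6 and O2-C7: at 76% of the stretch of the path in which the bonds change the electronic energy at B3LYP-D3(BJ)/def2-SVP in the gas phase is 15.0 kcal/mol above the minimum at the reactant end of the path, with S1-C6 at 2.23 Å (bond order 0.73), O2-C7 at 2.33 Å (0.07).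

At 76% of that stretch the path is not yet at its end: the energy there lies 26.3 kcal/mol above the minimum at the product end of the path. The step as a whole comes out at a -11.3 kcal/mol reaction energy at B3LYP-D3(BJ)/def2-SVP in the gas phase, in electronic energy, between the minima at the two ends of the path.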